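Which bonds change in `COC[C:2]([S:4][CH2:9][CH:7]=[CH2:3])=[CH2:8]>>COC[C:2](=[S:4])[CH2:8][CH2:3][CH:7]=[CH2:9]`, and where does the barrier of this step stand in its class? The reactant is a sulfide in which S4 joins C2 to C9. C2 carries a methoxymethyl group and a double bond to the methylene end C8; C9 is a methylene carbon bonded to C7, and C7 is double-bonded to the methylene end C3. As drawn, from left to right, this step is a Claisen-type [3,3]-sigmatropic rearrangement of an allyl vinyl or allyl aryl ether, sulfide or amine. The new bond C8-C3 forms and S4-C9 breaks. C2-S4 rises to a double bond, C9-C7 rises to a double bond, C8-C2 drops to a single bond and C7-C3 drops to a single bond. The product is a thioketone whose carbon C2 is bonded to C8, and its chain C8, C3, C7, C9 ends in the methylene end C9. At the saddle point, C2, S4, C9, C7, C3 and C8 form a ring of six atoms in a chair shape. Every barrier here is an electronic energy at B3LYP-D3(BJ)/def2-SVP; as its zero a barrier has the reactant at its lowest located minimum; the geometries are those optimised in the gas phase, and a solvent model enters by single-point energies on them. This step has a barrier of 18.2 kcal/mol in the gas phase and one of 18.3 kcal/mol in a conductor-like polarizable continuum model of toluene: the change of medium shifts the barrier by +0.1 kcal/mol. Across the 2,229 steps counted in this class, the shifts centre on a median of -0.6 kcal/mol, with eight of ten inside -1.1 kcal/mol to -0.1 kcal/mol; this step belongs to those counted and lies above that span. Turning to a further step of this class, its barrier in the gas phase less 0.6 kcal/mol stands for the one in the conductor-like model of toluene, plus or minus 0.5 kcal/mol (so far does the span reach from its median); the margin is on the shift alone, not on how true the continuum model is; at 0.5 kcal/mol the margin is over half of the median's 0.6 kcal/mol: the rule says which way the barrier shifts rather than how far. This step's barrier by the rule is 18.2 kcal/mol less 0.6 kcal/mol, which is 17.6 kcal/mol, beside 18.3 kcal/mol computed in the conductor-like model of toluene; the gap, 0.7 kcal/mol, lies outside the margin; the barrier in the gas phase, left as it is, lies 0.1 kcal/mol from the value computed in the conductor-like model of toluene: nearer than the rule's estimate.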